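Look at the reaction as drawn: `C1N(CCCC1)C(=O)c1c(OC[CH:3]=[CH2:4])[c:6]c2c(oc3c2c(oc2c3cccc2)=O)c1>>c12c(=O)oc3c(c2oc2cc(c4[c:6]([C@@H:3]([CH2:4])CO4)c21)C(=O)N1CCCCC1)cccc3`. What sits around the reacting atoms? C6 is the aryl carbon with the open valence. One of its ring neighbours bears the ether oxygen of the allyl group, and the next carbon round that ring carries the amide carbonyl with its piperidine ring. Its other neighbour is a ring-fusion carbon. In the allyl group, C3 is the inner alkene carbon, joined to the methylene next to oxygen, and C4 is the terminal methylene. The step is an attack of an aryl radical on an allyl group that makes a five-membered ring. Which bonds change? C3-C6 forms, C4-C3 falls to a single bond, and nothing breaks as drawn. In the product the open valence sits on C4, outside the new ring.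

Now, what do you ask of the transition state? How far apart are C3 and C6 there, and how much has the alkene bond stretched? Your reference for that alkene bond is C4-C3 measuring 1.32 Å in the path's first minimum. The calculation yields C3-C6 at 2.36 Å at the transition state, with a C4-C3 separation of 1.34 Å in the transition structure. Set these beside a C3-C6 distance of 1.52 Å in the path's last minimum and C4-C3 measuring 1.49 Å at the path's product end.

Now to the energies: counting starts at the minimum on the reactant side, with gas-phase electronic energy. OrbMol v2 (a neural network potential) yielded both geometries and energies. What is the barrier? The computation shows a 2.0 kcal/mol barrier. And where does the step finish? This step has a reaction energy that comes to -35.6 kcal/mol from the first minimum to the last. The path was traced from a single starting conformer. The potential was trained to match ωB97M-V with def2-TZVPD.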